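At the reactant end of the path, before any bond has started to change, I have two separate molecules in hand. Numbered at the atoms that react, the whole change is `[CH:7]#[N+:2][CH2-:1].C[C:9]#[C:8]c1cccc(Cl)c1>>C[C:9]1=[C:8](c2cccc(Cl)c2)[CH:7]=[N:2][CH2:1]1`. As drawn, from left to right, this step is a 1,3-dipolar cycloaddition of a nitrile ylide to an alkyne.

I take the two molecules one at a time, the way I look over two bottles before mixing them. The nitrile ylide, `[CH:7]#[N+:2][CH2-:1]`, is a chain of three heavy atoms. C7 stands at one end and carries one hydrogen, and a triple bond ties it to N2, which bears the formal plus charge. N2 is bonded in turn to C1, the other end of the chain, a methylene carbon with two hydrogens and the formal minus charge. Nothing else hangs on this molecule.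

The alkyne, `C[C:9]#[C:8]c1cccc(Cl)c1`, has its triple bond between C8 and C9, and its two ends differ. C8 carries a benzene ring with a chlorine meta to the point of attachment. C9 carries a methyl group. The chlorine is bonded to a ring carbon, so it stands on neither alkyne carbon.

Now the bonds. Two bonds form: C7-C8 joins the end of the ylide that has one hydrogen to the alkyne carbon with the aryl group, and C1-C9 joins the methylene end to the alkyne carbon with the methyl group. No bond breaks in the drawing. C8-C9, a triple bond in the alkyne, is a double bond in the product.

Going round the product, `C[C:9]1=[C:8](c2cccc(Cl)c2)[CH:7]=[N:2][CH2:1]1`, C1 is bonded to N2, N2 to C7, C7 to C8, C8 to C9, and C9 to C1. The product is a five-membered ring with one nitrogen in it, and it carries no formal charges. In that ring C7 has its hydrogen and a double bond to N2, C8 holds the chlorophenyl group, C9 holds the methyl group, and C1 has both of its hydrogens.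

How far have C7-C8 and C1-C9 come at the saddle point, and where does that place this step among its like?

Energies are electronic, at B3LYP-D3(BJ)/def2-SVP in the gas phase, counted from the complex of the two partners; how far a bond has come means the share made of its change in Wiberg bond order between the path's two ends. The step has a barrier of 14.7 kcal/mol and a reaction energy of -83.8 kcal/mol. The saddle point in numbers: C7-C8 2.50 Å (bond order 0.18) and C1-C9 2.39 Å (bond order 0.23). There the two forming bonds have come 20% of their way on the mean; in its class, 207 steps computed alike, the median is 19% and eight of ten lie between 16% and 20%: this step lies at the upper edge of that span, within a point of its end. Halved at the median of their reaction energies, -86.8 kcal/mol, these steps show a median of 18% at the saddle points of the more downhill half and of 19% in the other half: within a point of each other: in this class the two halves do not part; this step is of the less downhill half. Three classes, computed alike and ordered by their median reaction energies, each with that median and, behind it, the median of how far the bonds have come at its saddle points: this step's class, 207 steps: -86.8 kcal/mol, 19%; a 1,3-dipolar cycloaddition of a diazo compound to a thiocarbonyl group, 64 steps: -21.1 kcal/mol, 32%; a retro-hetero-Diels-Alder loss of sulfur dioxide from a sultine to a diene, 276 steps: +7.3 kcal/mol, 55%. On a next step of this step's class allow for 3 points to either side of the class's median: eight of ten or more of its steps lie within that.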